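How high is the barrier for `[CH:2](=[CH2:5])[C@@]1(C)[C@@H](O)[C@@H]([C@@]23CC[C@@H](C)[C@@](C)([C@H](O)C1)C2=CC(=O)C3)C.Fc1ccc(cc1)[C:8]#[N+:6][O-:3]>>[C@]1(C[C@@H](O)[C@]2(C3[C@@]([C@@H](C)[C@@H]1O)(CC[C@H]2C)CC(=O)C=3)C)(C)[C@H:2]1[CH2:5][C:8](c2ccc(F)cc2)=[N:6][O:3]1`, and how long are the new bonds at the saddle point?

The forecaster reasoned that the new bonds should form in one step and unevenly. The forecaster was given the structures, the bonds that change, the method and the questions, but no number. This is a cycloaddition of a nitrile oxide to a terminal alkene.

Let us read the drawing before going on. In the substrate, C2 and C5 are the carbons of the vinyl group. C5 is the terminal methylene, and C2 is bonded to a ring carbon that also bears a methyl group. In the other reactant, C8, N6 and O3 make up the nitrile oxide, and the fluorophenyl ring stands on C8. C5-C8 forms and C2-O3 forms, while C5-C2 drops to a single bond and C8-N6 drops to a double bond. The product holds a new five-membered ring.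

Now back to the forecaster's thinking. The forecaster reasoned that C8 should attack the unhindered methylene C5 while O3 closes onto C2. The forecaster judged C2 to be a neopentyl-like position. The forecaster concluded that this position should keep the forming carbon-oxygen bond clearly longer than the forming carbon-carbon bond.

For the barrier, the forecaster reasoned that an alkene with only an alkyl substituent should gain no special orbital help. The forecaster thought that the para-fluorophenyl group should have only a small electronic effect. The forecaster assumed that nitrile oxides should be reactive dipoles. The forecaster argued that contact between the aryl ring and the polycyclic skeleton should lower the barrier of this large substrate. The forecaster reasoned that the neighbouring hydroxyl group should lower it as well by reaching toward the dipole oxygen. The forecaster judged that the surroundings of C2 should oppose these two factors only partly.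

Now we can turn to the calculation. The origin of coordinates and energies is the neural network potential OrbMol v2. The potential imitates ωB97M-V with def2-TZVPD. A small network taught on like steps at the potential's target DFT level corrected both geometries and energies. For everything that comes next, numbers mean gas-phase electronic energy, measured from the isolated molecules.

Your first question was the height of the climb, and the computation finds an activation barrier of 9.1 kcal/mol. The blind guess of 9.0 kcal/mol for the barrier lay 0.1 kcal/mol too low. The step as a whole comes with a -51.1 kcal/mol reaction energy, between the separate, relaxed molecules of both sides. The path began from a single starting conformer.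

Next, let us look at the bonds themselves. Bond orders (Wiberg) and charges come from GFN2-xTB. The saddle point carries C5-C8 with a bond order of 0.28 at the saddle and C2-O3 with a bond order of 0.18. Within the vinyl group and the nitrile oxide, the same structure has C5-C2 with a bond order of 1.66, C8-N6 with a bond order of 2.06 and N6-O3 with a bond order of 1.35.

Your second question was about lengths, so take the product as the reference picture. The product has C5-C8 at 1.50 Å at the product end of the path and C2-O3 at 1.45 Å at the path's end. The saddle point shows C5-C8 of length 2.16 Å. The forecast of 2.25 Å for C5-C8 was 0.09 Å too long. The carbon-oxygen bond comes next, with C2-O3 measuring 2.30 Å at the saddle point. The guess of 2.40 Å for C2-O3 proved 0.10 Å too long. Not drawn is a hydrogen bond at the start and at the transition state, from a hydroxyl hydrogen of the substrate to O3.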